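Bipyridine, the pyrrolidinone ring, the fused aryl rings and their phenyl and methyl groups all come through this step intact. A brominated pyrazolotriazine meets a copper complex of bipyridine and pyrrolidinone: `Cc1nc(C)n2nc(-c3ccccc3)[c:3]([Br:4])c2n1.[Cu:2]<-1(<-[n]2c(cccc2)-c2[n]1cccc2)[N:1]1C(CCC1)=O>>[Cu:2]<-1(<-[n]2c(cccc2)-c2cccc[n]21)([Br:4])([N:1]1C(=O)CCC1)[c:3]1c2n(c(nc(n2)C)C)nc1-c1ccccc1`. What happens here is the cleavage of an aryl-halogen bond at a neutral copper complex, an oxidative addition. In the drawing Cu2-C3 and Cu2-Br4 form while C3-Br4 breaks. Behind geometries and energies stands OrbMol v2, a neural network potential. At the start Cu2 carries bipyridine and a deprotonated pyrrolidinone, and arrows in the drawing mark ligands that give both electrons of the bond. The two drawn molecules form a single complex at the start; the aryl halide is not yet bound to Cu2 at the start, and its approach is part of the climb. C3, which carries Br4, sits in the five-membered ring, between the carbon bearing the phenyl group and a ring-fusion carbon. All three points were treated with paired spins, as a singlet.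

The forecaster had the structures, the type of step, the method and a remark on the start, but no number. The forecaster began from a neutral, electron-rich metal whose filled d levels were raised by bipyridine and the strongly donating N1, and it reasoned that such a centre could push charge into the antibonding orbital of C3-Br4. It weighed against this copper's reluctance to give up d electrons and the crowded five-coordinate product, and it anticipated a substantial barrier and an uphill step. It judged that the electron-poor, nitrogen-rich fused ring helped by lowering the acceptor orbital and favouring a strong Cu2-C3 bond, while the electron-rich five-membered ring at C3 and the neighbouring phenyl group worked the other way. It added that any weak attraction between the partners at the start would enlarge the barrier, counted as it was from that minimum. The forecaster reasoned that the new Cu2-C3 and Cu2-Br4 bonds only just repaid the lost C3-Br4 bond, with no strong stabilisation in the gas phase. From the uphill step it expected a fairly late, three-centred saddle point with Cu2-C3 almost formed and C3-Br4 well stretched.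

The calculation then followed the step from the start to the final form. OrbMol v2 was fitted to ωB97M-V/def2-TZVPD; a small network trained at this level on similar steps corrected its electronic energies. The energies come first. Numbers mean gas-phase electronic energy, measured from the first minimum. The climb amounts to an activation barrier of 35.3 kcal/mol. The start is one located arrangement of the partners, in one conformer, which need not be the lowest. The guess for the barrier, 27.0 kcal/mol, turned out 8.3 kcal/mol too low. Counted from the start, the final form is 21.8 kcal/mol higher, leaving a return barrier of 13.5 kcal/mol. For the end minus the start the guess was 7.0 kcal/mol, 14.8 kcal/mol too low. The electronic energies hold no zero-point energy.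

The geometry centres on C3, Cu2 and Br4. C3-Br4 runs from 1.87 Å before the step to 2.20 Å at the saddle point and to 2.90 Å after the step. For C3-Br4 at the saddle the guess, 2.20 Å, equals what was computed. Cu2-C3 is 2.05 Å at the saddle and 1.87 Å after the step. On Cu2-C3 in the transition structure the forecaster named 2.00 Å, which is 0.05 Å too short. At the saddle point Cu2-Br4 is 2.41 Å, after the step 2.30 Å, and at the transition state the angle C3-Cu2-Br4 is 58°, after the step 87°. N1 stays attached to the metal throughout. Cu2-N1 is 1.98 Å at the saddle point and 1.89 Å after the step, and the angle N1-Cu2-C3 is 96° at the saddle and 86° after the step. At the end of this step one nitrogen of the chelating ligand is held only loosely by copper.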